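`Cl[C:7]#[N+:5][O-:4].CN(C)C(=O)[C:3]#[N:2]`

Chlorine sits on C7 and the carbonyl carbon of a dimethylamide group sits on C3 in `Cl[C:7]#[N+:5][O-:4].CN(C)C(=O)[C:3]#[N:2]>>CN(C)C(=O)[c:3]1[o:4][n:5][c:7](Cl)[n:2]1`. One molecule is chloronitrile oxide. In it C7 is triple-bonded to N5, N5 carries a formal plus charge, and O4, bonded to N5, carries a formal minus charge. The other molecule is dimethylcarbamoyl cyanide, with a cyano group made of C3 triple-bonded to N2, where N2 is the open end with no substituent on it. The two molecules meet end to end across their triple bonds. At one end the C7-N2 bond forms, joining the chlorine-bearing carbon to the cyano nitrogen. At the other end the O4-C3 bond forms, joining the oxide oxygen to the cyano carbon. These are the two new bonds, and no bond breaks outright as drawn. C7-N5 and N2-C3, each drawn triple in the reactants, become bonds of the ring. What is new in the product is a five-membered ring, where O4 now bonds to two ring neighbours, C3 and N5, and the formal charges on N5 and O4 are gone.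

Of this reaction's class 33 reactions are computed by us and summarised on a card (the numbers of one class's reactions, counted together); each is, as drawn, a 1,3-dipolar cycloaddition of a nitrile oxide to a nitrile; these reactions all pair a nitrile oxide with a nitrile whose cyano group stands on a saturated carbon or an aromatic ring, a cyanoformate ester, a carbamoyl cyanide, a sulfonyl cyanide, or an N,N-disubstituted cyanamide; in all they have 8 to 11 non-hydrogen atoms. A barrier counts from the separated molecules; all energies are electronic, at ωB97M-V/def2-TZVP//B3LYP-D3(BJ)/def2-SVP in the gas phase. The barriers on the card centre on a median of 10.7 kcal/mol and, for eight of ten, stay between 8.6 kcal/mol and 14.1 kcal/mol. Estimating each member by the median of all the others gives a mean absolute error of 1.8 kcal/mol, and 61% of the members come out within two kcal/mol. Estimated from the other members alone, this reaction's barrier is 10.8 kcal/mol. 8.9 kcal/mol is the barrier from this reaction's own calculation. This reaction's barrier falls inside the span of eight of ten of the card's barriers. The estimate missed by 1.9 kcal/mol, too high; that is about as large as the card's mean error of 1.8 kcal/mol. At the saddle point, eight of ten of the card's reactions show C7-N2 at 1.97 Å to 2.09 Å; estimate 2.03 Å, calculation 2.02 Å; eight of ten of the card's reactions show O4-C3 at 2.19 Å to 2.51 Å; estimate 2.27 Å, calculation 2.30 Å.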